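`O=[CH:4]/[C:6](O)=[CH:2]/O`

With a carbonyl oxygen and a hydrogen on C4, a hydroxyl group on C6, and a hydroxyl group and a hydrogen on C2, which bonds change in `O=[CH:4]/[C:6](O)=[CH:2]/O>>O=[C:4]=[C:6](O)[CH2:2]O`, and how high is the barrier of the step? This step is classed by the bonds that change in it: a carbon-hydrogen bond forms, a carbon-hydrogen bond breaks, a carbon-carbon single bond becomes a double bond and a carbon-carbon double bond becomes a single bond; the other members are steps that start from one molecule, taken from a public data set and computed anew, that share this pattern. The class takes in which changing bonds share an atom and leaves out all else in a structure; in size the members go up to 8 non-hydrogen atoms.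

The reactant is an aldehyde with an open chain of three carbons: C4 is the carbonyl carbon, and H4 is the aldehyde hydrogen. A single bond joins C4 to C6, and a double bond joins C6 to C2. Both carbons of that double bond bear a hydroxyl group, so the molecule is also an enediol, with the aldehyde group on one of its alkene carbons. C4 and C2 are the two ends of the chain, and C6 stands between them. H4 changes its partner from one end of the chain to the other: C2-H4 forms and C4-H4 breaks. In the same step, C6-C4 rises to a double bond and C6-C2 drops to a single bond. The product is a ketene: C4 now bears its oxygen and C6 through two double bonds, C6 bears the hydroxyl group, and C2 is a saturated carbon with a hydroxyl group and two hydrogens, the former H4 being one of them. At the saddle point, the reacting atoms H4, C4, C6 and C2 form a ring of four atoms.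

In this class one molecule passes through the saddle point; level, geometries and harmonic frequencies: B3LYP-D3(BJ)/def2-SVP; an ideal gas, 298.15 K, 1 atm; barriers count from the minimum at the reactant end of the path. Three terms lead from the electronic barrier to the free energy of activation: zero-point energy, thermal enthalpy, and minus the temperature times the entropy, each as a change. A correction of -3.6 kcal/mol leads from this step's barrier of 67.7 kcal/mol in electronic energy to 64.1 kcal/mol in free energy. Counted over 194 of the class's steps, the correction has a median of -3.8 kcal/mol; the middle four fifths reach from -4.5 kcal/mol to -2.9 kcal/mol; the step told here lies inside that range. For a further step of the class: its electronic barrier less 3.8 kcal/mol, margin 0.9 kcal/mol: enough in at least four of five counted steps. What the median correction gives here, 63.9 kcal/mol, misses the computed 64.1 kcal/mol by 0.2 kcal/mol: inside the margin.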